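The methyl member is drawn as `CC(=O)[N-:7][N+:2](C)=[CH2:1].C[C:6]#[CH:8]>>CC(=O)[N:7]1[N:2](C)[CH2:1][CH:8]=[C:6]1C`, and the hydroxymethyl member as `CC(=O)[N-:7][N+:2](C)=[CH2:1].OC[C:6]#[CH:8]>>CC(=O)[N:7]1[N:2](C)[CH2:1][CH:8]=[C:6]1CO`. The two reactions shown share their class: either one, taken from left to right as drawn, is a 1,3-dipolar cycloaddition of an azomethine imine to an alkyne.

The methyl member and the hydroxymethyl member have the same azomethine imine on the left-hand side: C1 is a methylene end doubly bonded to N2, N2 carries a formal positive charge and a methyl group, and N7, bonded to N2, carries a formal negative charge and an acetyl group. Its partner on that side is a terminal alkyne, with a triple bond between C6 and the hydrogen-bearing C8. The right-hand side of each reaction is one molecule with a five-membered ring of N7, N2, C1, C8 and C6. Two bonds are new there: C1-C8 and N7-C6. C1-N2 drops to a single bond, and C8-C6 is a double bond in place of the triple bond. The formal charges on N2 and N7 are gone. The changed group is the substituent on C6: methyl in the methyl member, hydroxymethyl in the hydroxymethyl member, whose oxygen stands on the carbon attached to C6. On the left-hand side the group sits on the alkyne carbon C6; on the right-hand side it sits on the same atom, now a ring carbon bonded to N7 and doubly bonded to C8.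

For both members the reaction energy is taken between the separate, relaxed molecules of the two sides, right-hand side less left-hand side; the four reaction energies are electronic energies, computed at B3LYP-D3(BJ)/def2-SVP; which member has the lower, that is the more negative, reaction energy is said only for differences above 1.0 kcal/mol; structures are not part of the comparison: reactants and products are the gas-phase ones in both media. In the gas phase the methyl member shows a reaction energy of -64.1 kcal/mol, the hydroxymethyl member one of -72.2 kcal/mol; the difference comes to 8.1 kcal/mol, and the lower value belongs to the hydroxymethyl member. In a conductor-like polarizable continuum model of acetonitrile the reaction energy of the methyl member is -58.6 kcal/mol and that of the hydroxymethyl member -66.0 kcal/mol, so that the hydroxymethyl member lies 7.4 kcal/mol lower. The difference, the hydroxymethyl member's reaction energy less the methyl member's, is what a formal exchange would cost or give: the hydroxymethyl member's reaction forwards together with the methyl member's backwards. The step from the gas phase to the conductor-like model of acetonitrile changes the reaction energy of the methyl member by +5.5 kcal/mol and that of the hydroxymethyl member by +6.2 kcal/mol: the difference goes from -8.1 kcal/mol to -7.4 kcal/mol, a change of 0.7 kcal/mol. For 79 pairs from 92 reactions of the class, the median sizes are 5.1 kcal/mol for the shift of a reaction energy and 0.7 kcal/mol for the change of a difference; in eight pairs out of ten the change stays at 1.6 kcal/mol or less; a lower member can be named in the gas phase in 55 pairs: in the conductor-like model of acetonitrile the same member is lower in 52, the other in none, and the call is too close in 3; this pair was itself counted. If a further pair from the class is to be judged, estimate the difference in the conductor-like model of acetonitrile by the one in the gas phase; eight times out of ten the two lie within 1.6 kcal/mol; the ranking is kept in 52 of 55 ranked pairs; the 0.7 kcal/mol of a difference compares with 5.1 kcal/mol for a reaction energy on its own: at least double; what is measured is the change of medium, not the error of the continuum model. For this pair the rule is off by 0.7 kcal/mol, a miss within the 1.6 kcal/mol that covers eight pairs in ten; the hydroxymethyl member stays the lower member, in the gas phase and in the conductor-like model of acetonitrile.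

How often such an estimate holds was counted on some computed cases of the class; for further cases it may hold less often.

On the same geometries the more reliable ωB97M-V/def2-TZVP gives gas-phase reaction energies of -62.7 kcal/mol for the methyl member and -68.9 kcal/mol for the hydroxymethyl member.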